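The groups around the reacting atoms can be read straight off the drawing: `C1OCCC(C1)NC(Nc1ccc(Cl)c([c:7]1[O-:9])S(C(C)C)(=O)=O)=O.[CH3:8][Cl:4]>>[O:9]([c:7]1c(S(C(C)C)(=O)=O)c(ccc1NC(NC1CCOCC1)=O)Cl)[CH3:8].[Cl-:4]`. O9 carries the negative charge and sits on ring carbon C7. The two ring carbons next to C7 carry the isopropyl sulfonyl group and the urea nitrogen. A ring chlorine sits beside the sulfonyl carbon. In the chloromethane, C8 carries three hydrogens and Cl4. As drawn, O9-C8 forms and C8-Cl4 breaks.

In kind, the step is an SN2 attack on an alkyl halide by an aryloxide.

The forecaster reasoned that O9 would be a weak nucleophile for an anion. It reasoned that the charge would be spread into the ring. The sulfonyl group should pull further density away. The forecaster reasoned that the oxygen would have to give up part of that stabilization at the transition state. The forecaster expected a barrier above that of a plain phenoxide. A weak nucleophile and a less favourable driving force should place the transition state later than for strong oxygen anions. The forecaster expected C8-Cl4 to be stretched clearly beyond its normal length. O9-C8 should stay long beside a finished ether bond.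

The calculated saddle point has O9-C8 at 1.95 Å and C8-Cl4 at 2.31 Å in the transition structure. On the new bond to oxygen, the guess of 1.97 Å for O9-C8 ended up 0.02 Å too long. The guess of 2.17 Å for C8-Cl4 proved 0.14 Å too short. For scale, the computation finds C8-Cl4 of length 1.80 Å at the start of the path and O9-C8 measuring 1.44 Å at the product end.

How much bonding do those stretched contacts carry? Charges and Wiberg bond orders are from GFN2-xTB. The same structure has O9-C8 with a bond order of 0.40 at the saddle, C8-Cl4 with a bond order of 0.45 and C7-O9 with a bond order of 1.26.

Where does the charge go? The substrate has given up charge at the transition state, and the chloromethane has taken up charge at the saddle point.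

Now the climb itself. Energies and geometries were produced by a neural network potential named OrbMol v2. Counting starts at the complex of the two partners, in gas-phase free energy (1 atm, 298 K, low modes after Grimme), unless said otherwise. For this step the calculation finds a barrier that comes to 24.7 kcal/mol. The blind forecast of 24.0 kcal/mol for the barrier turned out 0.7 kcal/mol too low. The path started from a single starting conformer. The potential mimics ωB97M-V with def2-TZVPD.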